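`CO/[CH:8]=[CH:6]/[CH:1]=[CH2:2].C[C:3](c1ccco1)=[S:5]>>CO[C@@H:8]1[CH:6]=[CH:1][CH2:2][C@@:3](C)(c2ccco2)[S:5]1`

`CO/[CH:8]=[CH:6]/[CH:1]=[CH2:2].C[C:3](c1ccccc1)=[S:5]>>CO[C@H:8]1[CH:6]=[CH:1][CH2:2][C@:3](C)(c2ccccc2)[S:5]1`

Read from left to right, both reactions drawn here are of one class: each is a hetero-Diels-Alder reaction of a diene with a thiocarbonyl compound.

The one change between the two structures lies on C3 of the thiocarbonyl compound: the 2-furyl member carries a 2-furyl group there, and the phenyl member carries a phenyl group. In both partners, C3 also bears a methyl group and is double-bonded to the sulfur S5. The diene is the same molecule in both reactions: a chain of four carbons running C2, C1, C6, C8, with one double bond between C2 and C1 and another between C6 and C8. C2 is a bare methylene end, and C8 holds a methoxy group.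

In both reactions, two bonds form. C2-C3 joins the methylene end to the thiocarbonyl carbon, and C8-S5 joins the methoxy-bearing carbon to sulfur. C3-S5 drops to a single bond, C2-C1 and C6-C8 each drop to a single bond, and C1-C6 rises to a double bond. The varied group stands directly on C3, an atom that gains a bond. It is attached through a ring carbon, and no bond inside its ring changes as drawn.

Each product is a six-membered ring of five carbons and one sulfur, running S5, C3, C2, C1, C6, C8, with its one double bond between C1 and C6. In the ring, C3 keeps the methyl group and the varied group, and C8 keeps the methoxy group.

Which barrier is the lower is said only for gaps over 1.0 kcal/mol; the zero of both barriers is the separated molecules; the level and the medium stay the same throughout: B3LYP-D3(BJ)/def2-SVP, in the gas phase; both kinds of energy rest on the geometries computed at B3LYP-D3(BJ)/def2-SVP, and the harmonic frequencies are computed there too; 298.15 K and 1 atm, ideal gas, are the conditions of the free energies; the free energy, unlike the electronic energy, counts that two separate molecules give up free motion to reach one saddle point.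

In electronic energy the calculation gives 7.5 kcal/mol for the 2-furyl member and 6.0 kcal/mol for the phenyl member; between the two lies a gap of 1.5 kcal/mol, the phenyl member being the lower.

The 2-furyl member's barrier stands at 21.9 kcal/mol and the phenyl member's at 20.5 kcal/mol in free energy, a gap of 1.4 kcal/mol with the phenyl member as the lower.

From electronic energy to free energy the 2-furyl member's barrier moves by +14.4 kcal/mol and the phenyl member's by +14.5 kcal/mol; taken as the phenyl member's barrier less the 2-furyl member's, the gap is -1.5 kcal/mol in electronic energy and -1.4 kcal/mol in free energy, a move of 0.1 kcal/mol.

Taking the counted pairs of the class together, 80 pairs of 107 reactions, a barrier's move has a median size of 14.8 kcal/mol, a gap's move one of 0.2 kcal/mol, and eight of ten gaps move by no more than 0.6 kcal/mol; 57 of the pairs have a gap that is called in electronic energy: in free energy the order is kept in 54 of these, turned round in none and too close to call in 3; this pair is among those counted.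

For a further pair of this class, the gap in electronic energy stands for the gap in free energy, give or take 0.6 kcal/mol in eight cases of ten; against a gap's 0.2 kcal/mol, a barrier's own median move is 14.8 kcal/mol: twice as much or more; these numbers are on the change of the kind of energy alone, not on how true the harmonic treatment is.

Here the gap moves by 0.1 kcal/mol, which is within the allowance of 0.6 kcal/mol; the pair's order holds: the phenyl member has the lower barrier in electronic energy and in free energy.

How often such an estimate holds was counted on some computed cases of the class; for further cases it may hold less often.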